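I begin with the drawn structures: `Fc1ccc([C@](c2cncnc2)(C2CC2)[OH:6])cc1.Cn1cc[n+:7]([C:5](C)=O)c1.C[C:1](=O)[O-:9]>>C[C:5](=O)[O:6][C@@](c1ccc(F)cc1)(c1cncnc1)C1CC1.C[C:1](=O)[OH:9].Cn1cc[n:7]c1`. I read the reactants one at a time. The acetyl methylimidazolium has its acetyl carbon C5 on N7, and N7 carries the positive charge. The substrate has the hydroxyl group O6-H6 on a carbon that also bears a fluorophenyl ring, a pyrimidine ring and a cyclopropyl ring. The acetate carries its negative charge on O9, which is bonded to C1. Now the bonds. O6-C5 forms. H6-O9 forms. C5-N7 breaks. O6-H6 breaks. The drawing shows an acyl transfer from an acyl imidazolium ion to an alcohol, with a carboxylate taking the proton.

Next I retell the forecast. The forecaster was given the drawings, the changing bonds, the method and what was asked, and no number. The forecaster reasoned that the partners would lie together as a tightly bound ion pair. It reasoned that this binding should raise the barrier. It thought that neutralising the charges should make the step strongly downhill and should hold the barrier back. The forecaster expected the three groups around O6 to hamper the approach to C5. It thought that the two electron-poor rings would make O6 less nucleophilic. It also thought that those rings would make H6 more acidic, which should help the acetate remove it. The forecaster judged that the hampered approach and the high electrophilicity of the acyl group should keep O6-C5 long, short of a finished single bond. The forecaster reasoned that acetate in the gas phase should be a strong base. It expected O6-H6 to be clearly stretched, with H6 partly transferred. It expected H6 to sit closer to O6 than to O9.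

Now I turn to the calculation. The neural network potential OrbMol v2 provided the structures and energies. The potential imitates ωB97M-V/def2-TZVPD. A small network trained on similar steps at the potential's target DFT level corrected each electronic energy. The measure is gas-phase electronic energy, from the reactant-side minimum; in that minimum the molecules form one complex.

I commit to the energy balance. This step has a reaction energy of -13.4 kcal/mol, between the two end minima, with the products still together as one complex. Now the height. I find a 6.7 kcal/mol barrier. The blind guess of 12.5 kcal/mol for the barrier lay 5.8 kcal/mol too high. The start is one located arrangement of the partners, in one conformer, which need not be the lowest.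

On to the geometry. GFN2-xTB gave the Wiberg bond orders. O6-C5 is my next bond. I read an O6-C5 distance of 1.37 Å at the path's end. Then I read an O6-C5 distance of 1.99 Å in the transition structure. The forecast of 1.85 Å for O6-C5 proved 0.14 Å too short. I note an O6-C5 bond order of 0.33.

I move to the bond that breaks in the ring partner. I read a C5-N7 distance of 1.47 Å at the start of the path. Then I read a C5-N7 distance of 1.51 Å in the transition structure. I note a C5-N7 bond order of 0.83.

Now the acetate side. I note an H6-O9 bond order of 0.65. The computed structure shows an H6-O9 distance of 1.05 Å at the transition state. Then I read an H6-O9 distance of 0.98 Å in the path's last minimum. The acetate's own carbon gets one number, a C1-O9 bond order of 1.25 in the transition state.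

That leaves O6-H6. I note an O6-H6 bond order of 0.17. I read an O6-H6 distance of 1.02 Å at the path's reactant end. Then I read an O6-H6 distance of 1.46 Å in the transition structure. The forecast of 1.15 Å for O6-H6 came out 0.31 Å too short. The guess that H6 would sit closer to O6 than to O9 did not hold. Zero-point energy is missing from the electronic energies, while a hydrogen moves in this step. The path ends with the imidazole off the carbon, and a shallow adduct in between cannot be ruled out at the reference level.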